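In `CC(C)[C:7](C)=[C:2]=O.C[CH:9]=[O:8]>>CC(C)[C@@:7]1(C)[C:2](=O)[O:8][C@@H:9]1C`, C7-C9 and C2-O8 have to be made, and I can find no bond that has to break outright, so what changes at each reacting atom, and how high is the barrier of this step?

As drawn, from left to right, this step is a [2+2] cycloaddition of a ketene with a carbonyl compound to a beta-lactone.

Take the two molecules in turn. The ketene `C[C:7](=[C:2]=O)C(C)C` has its two reacting carbons joined by a double bond. C7 carries a methyl group and an isopropyl group and has no hydrogen. C2 carries no substituent of its own: it is doubly bonded to C7 on one side and to its oxygen on the other. The aldehyde `C[CH:9]=[O:8]` is acetaldehyde. Its carbonyl carbon, C9, carries a methyl group and one hydrogen and is doubly bonded to O8.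

Now the changes, with two molecules and four reacting atoms. C7 and C2 come from the ketene, C9 and O8 from the aldehyde. The new bond C7-C9 joins the substituted carbon of the ketene to the carbonyl carbon of the aldehyde. The new bond C2-O8 joins the central carbon of the ketene to the aldehyde's oxygen. You are right that nothing breaks outright as drawn: C7-C2 drops to a single bond, and C9-O8 drops to a single bond. The oxygen on C2 keeps its double bond, and the three alkyl groups stay on the atoms that carried them. What is new in `CC(C)[C@@:7]1(C)[C:2](=O)[O:8][C@@H:9]1C` is the four-membered ring of C7, C2, O8 and C9, with C2 as its carbonyl carbon, and two stereocentres, C7 and C9, each drawn with a defined configuration.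

Barriers from the separated molecules, in electronic energy, in the gas phase, on geometries optimised at B3LYP-D3(BJ)/def2-SVP.

Between B3LYP-D3(BJ)/def2-SVP and B3LYP-D3(BJ)/def2-TZVP this step's barrier moves by +4.0 kcal/mol: from 21.5 kcal/mol to 25.5 kcal/mol.

Its class, 357 steps computed alike, has a median of +3.0 kcal/mol for that change, with eight of ten from +2.2 kcal/mol to +4.1 kcal/mol: this step lies inside that span.

For a next step of this class computed alike: add the class's median to the barrier at B3LYP-D3(BJ)/def2-SVP and allow for 1.1 kcal/mol: so near the sum came to the barrier at B3LYP-D3(BJ)/def2-TZVP in eight of ten or more of these steps.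

Held against this step: the sum, 24.5 kcal/mol, lies 1.0 kcal/mol from the barrier at B3LYP-D3(BJ)/def2-TZVP, 25.5 kcal/mol: inside the allowance.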